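`C[C:7]1=[C:6](C(F)(F)F)[C@H:8]2CC[C@@H:4]1[C:2]2=[O:5]`

The question: what does exchanging the trifluoromethyl group on C6 of `C[C:7]1=[C:6](C(F)(F)F)[C@H:8]2CC[C@@H:4]1[C:2]2=[O:5]` for the phenyl group on C6 of `CC1=C(c2ccccc2)[C@@H]2CC[C@H]1C2=O` do to the barrier for loss of carbon monoxide?

Start with the drawings. C6 carries the varied group and is bonded to C8, while its neighbour C7 carries a methyl group and is bonded to C4. The carbonyl carbon C2 bridges C8 and C4, and a two-carbon saturated bridge links the same two atoms. In the reaction, C8-C2 and C4-C2 break, and C2 leaves with O5 as carbon monoxide. C8-C6 and C7-C4 rise to double bonds, C2-O5 rises to a triple bond, and C6-C7 drops to a single bond. The varied group therefore stands on an inner atom of the diene that forms, next to C8, which loses its bond to C2.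

From these structures one would expect the phenyl group to extend the conjugation of the forming diene. It would also stabilize radical character building up at C6, and it should help the transition state more than the reactant. The trifluoromethyl group would offer no such relief. The forecaster reasoned that the help would arrive one bond removed from the breaking bonds. The forecaster concluded that the phenyl member would have the lower barrier, and it guessed a definite size for the gap between the two.

What follows is electronic energy at ωB97M-V/def2-TZVP on geometries from B3LYP-D3(BJ)/def2-SVP in the gas phase wherever nothing else is named, with each barrier counted from the reactant at its lowest located minimum. The blind forecast that the phenyl member would have the lower barrier does not hold: the barrier in electronic energy above the reactant at its lowest located minimum at ωB97M-V/def2-TZVP//B3LYP-D3(BJ)/def2-SVP in the gas phase for the trifluoromethyl member, 38.4 kcal/mol, is lower than that for the phenyl member, 39.6 kcal/mol. Now the size of the gap: the blind forecast of 2.5 kcal/mol for the gap by which the phenyl member would lie below the other, both barriers taken in electronic energy above the reactant at its lowest located minimum at ωB97M-V/def2-TZVP//B3LYP-D3(BJ)/def2-SVP in the gas phase, came out 3.7 kcal/mol too large. For the exchange of groups on C6, the barrier in electronic energy above the reactant at its lowest located minimum at ωB97M-V/def2-TZVP//B3LYP-D3(BJ)/def2-SVP in the gas phase of the trifluoromethyl member lies 1.2 kcal/mol below that of the phenyl member.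

Next come the two transition states, one breaking bond at a time. The bond beside the varied group is C8-C2, and the bond on the methyl side is C4-C2. The atoms at the ends of these bonds are C8, C4 and C2. The charges are IAO charges and the bond orders are of Wiberg's kind, in the IAO basis, at B3LYP-D3(BJ)/def2-SVP. The two members are about the same in the share of its change in bond order that C8-C2 has made, the share of its change in bond order that C4-C2 has made, the charge on C8, the charge on C4 and the charge on C2, all at the transition state. Along the path, the transition state is central in both members.

The step ends in carbon monoxide and a six-membered ring diene, `CC1=CCCC=C1C(F)(F)F` for one member and `CC1=CCCC=C1c1ccccc1` for the other. At this end of the step, the reaction energy in electronic energy between the separate, relaxed molecules of the two sides at ωB97M-V/def2-TZVP//B3LYP-D3(BJ)/def2-SVP in the gas phase for the trifluoromethyl member, 7.9 kcal/mol, is lower than that for the phenyl member, 10.3 kcal/mol.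

Finally, the method used for the geometries gives barriers of its own, and the barrier in electronic energy above the reactant at its lowest located minimum at B3LYP-D3(BJ)/def2-SVP in the gas phase for the trifluoromethyl member, 35.4 kcal/mol, is lower than that for the phenyl member, 36.6 kcal/mol.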